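How much does it take to carry one hydrogen from boron over to carbon? I start with the step as drawn: `C[C:4](C)=[N+:9](C1CCCC1)[BH3-:8]>>C[CH:4](C)[N:9](C1CCCC1)[BH2:8]`. As drawn, from left to right, this step is a hydride shift from boron to carbon in the Lewis adduct of a borane and an imine. The step starts from the Lewis adduct of the borane and the imine, and the B-N bond stays; the saddle point and the path are computed here for that adduct alone, in the gas phase.

I read the left side atom by atom. C4 carries two methyl groups and no hydrogen, and it is drawn double to N9. N9 also carries a cyclopentyl group and B8. B8 holds H8 and two further hydrogens. As drawn, N9 has a formal positive charge and B8 a formal negative one. On the right, both formal charges are gone, and C4 holds the former H8.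

I list the changes. H8-C4 forms. B8-H8 breaks. C4-N9 drops to a single bond. That is the drawing, and it leaves me with questions. How close has H8 come to C4 at the saddle point? How far has it stretched from B8? Where between the two ends does the saddle point lie? How high is it, and where does the step finish?

I take the distances. The optimised structure has H8-C4 at 1.94 Å and B8-H8 at 1.25 Å at the transition state. For scale, I set beside them B8-H8 at 1.23 Å at the reactant end of the path and H8-C4 at 1.10 Å at the product end of the path.

Distances give me one view. Bond orders give me another, and charges are IAO charges and bond orders are Wiberg bond orders in the IAO basis. H8-C4 has covered 8% of the way to its product bond order at the transition state. B8-H8 has covered 16% of the way to its product bond order. On average the two forming and breaking bonds stand at 12% of their change in bond order, and this is an early transition state.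

What about the two bonds to N9? In the same structure I read a C4-N9 bond order of 1.40 at the transition state beside a B8-N9 bond order of 0.67.

What charge do H8 and C4 carry on the way? The reactant end is my reference. I note H8 with a charge of -0.04 e at the reactant end of the path, then H8 with a charge of 0.00 e at the transition state. I note C4 with a charge of 0.22 e at the reactant end of the path, then C4 with a charge of 0.30 e at the transition state.

Does anything sit between the two ends? The path has a single stage.

Now the height. Unless something else is named, barriers are counted from the reactant at its lowest located minimum and given in electronic energy, in the gas phase, at B3LYP-D3(BJ)/def2-SVP. This step has to clear a barrier that comes to 26.9 kcal/mol in electronic energy above the reactant at its lowest located minimum at B3LYP-D3(BJ)/def2-SVP in the gas phase.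

Where does it finish? The step closes with a -22.6 kcal/mol reaction energy in electronic energy between the reactant and the product, each at its lowest located minimum at B3LYP-D3(BJ)/def2-SVP in the gas phase.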